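A: The step as drawn is `CC[C:7]#[C:6][CH2:8][S:1][CH:4]=[CH2:3]>>CC[C:7]([CH2:3][CH:4]=[S:1])=[C:6]=[CH2:8]`. On the left, S1 carries a vinyl group through C4, with C3 as its methylene end. On its other side, S1 carries the methylene C8, which is joined to the alkyne carbon C6. The other alkyne carbon, C7, bears the ethyl group.

B: Which bonds change in the drawing?

A: C3-C7 forms and S1-C8 breaks. C4-S1 rises to a double bond, C8-C6 rises to a double bond, and C3-C4 drops to a single bond. C6-C7 is drawn triple on the left and double on the right.

B: And the class of the step?

A: As drawn, from left to right, this step is a propargyl Claisen-type [3,3]-sigmatropic rearrangement to an allene.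

B: What does the saddle point look like?

A: At the saddle point the reacting atoms form a ring of six atoms. That structure and the minima on both sides were optimised at B3LYP-D3(BJ)/def2-SVP. Every other level here is a single point on those geometries.

B: Then two questions are open. How high is the barrier at the geometry's own level, and what does going to each other level do to that number? Which energies are we speaking of?

A: What follows is electronic energy at B3LYP-D3(BJ)/def2-SVP in the gas phase, with each barrier counted from the minimum at the reactant end of the path, wherever nothing else is named.

B: Take B3LYP-D3(BJ)/def2-TZVP to begin with.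

A: In electronic energy in the gas phase, the change from B3LYP-D3(BJ)/def2-SVP to B3LYP-D3(BJ)/def2-TZVP//B3LYP-D3(BJ)/def2-SVP moves the barrier, counted from the minimum at the reactant end of the path, by 0.8 kcal/mol: the two values count as about the same.

B: Now M06-2X/def2-TZVP.

A: In electronic energy in the gas phase, the change from B3LYP-D3(BJ)/def2-SVP to M06-2X/def2-TZVP//B3LYP-D3(BJ)/def2-SVP raises the barrier, counted from the minimum at the reactant end of the path, by 5.0 kcal/mol.

B: And ωB97M-V/def2-TZVP?

A: In electronic energy in the gas phase, the change from B3LYP-D3(BJ)/def2-SVP to ωB97M-V/def2-TZVP//B3LYP-D3(BJ)/def2-SVP raises the barrier, counted from the minimum at the reactant end of the path, by 6.1 kcal/mol.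

B: That leaves ωB97X-D/def2-SVP and ωB97X-D/def2-TZVP, one basis set after the other.

A: In electronic energy in the gas phase, the change from B3LYP-D3(BJ)/def2-SVP to ωB97X-D/def2-SVP//B3LYP-D3(BJ)/def2-SVP raises the barrier, counted from the minimum at the reactant end of the path, by 5.5 kcal/mol. For the second of these, in electronic energy in the gas phase, the change from B3LYP-D3(BJ)/def2-SVP to ωB97X-D/def2-TZVP//B3LYP-D3(BJ)/def2-SVP raises the barrier, counted from the minimum at the reactant end of the path, by 6.6 kcal/mol.

B: Those were the shifts. What are the barriers themselves, in the same order of levels?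

A: On the geometries optimised at B3LYP-D3(BJ)/def2-SVP, the saddle point's and those of the minima on both sides, the barrier in electronic energy above the minimum at the reactant end of the path in the gas phase comes to 21.0 kcal/mol at B3LYP-D3(BJ)/def2-SVP, 21.8 kcal/mol at B3LYP-D3(BJ)/def2-TZVP, 26.0 kcal/mol at M06-2X/def2-TZVP, 27.1 kcal/mol at ωB97M-V/def2-TZVP, 26.5 kcal/mol at ωB97X-D/def2-SVP and 27.6 kcal/mol at ωB97X-D/def2-TZVP.

B: Now the reaction energies, taken in that order.

A: The calculation has a -6.7 kcal/mol reaction energy in electronic energy between the minima at the two ends of the path at B3LYP-D3(BJ)/def2-SVP in the gas phase and a -4.2 kcal/mol reaction energy in electronic energy between the minima at the two ends of the path at B3LYP-D3(BJ)/def2-TZVP//B3LYP-D3(BJ)/def2-SVP in the gas phase. Next stand a -2.6 kcal/mol reaction energy in electronic energy between the minima at the two ends of the path at M06-2X/def2-TZVP//B3LYP-D3(BJ)/def2-SVP in the gas phase and a -4.1 kcal/mol reaction energy in electronic energy between the minima at the two ends of the path at ωB97M-V/def2-TZVP//B3LYP-D3(BJ)/def2-SVP in the gas phase. The remaining two are a -7.4 kcal/mol reaction energy in electronic energy between the minima at the two ends of the path at ωB97X-D/def2-SVP//B3LYP-D3(BJ)/def2-SVP in the gas phase and a -4.5 kcal/mol reaction energy in electronic energy between the minima at the two ends of the path at ωB97X-D/def2-TZVP//B3LYP-D3(BJ)/def2-SVP in the gas phase.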